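`COC(OC)[C@@H]1C[C@H:4]2[N:1]=[N:7][C@:3]1(C)[N:6]=[N:5]2>>COC(OC)[C@@H]1C[CH:4]=[N:1][N:7]=[C:3]1C.[N:5]#[N:6]`

`C[C@@:3]12CC[C@@H:4]([N:1]=[N:7]1)[N:5]=[N:6]2>>C[C:3]1=[N:7][N:1]=[CH:4]CC1.[N:5]#[N:6]`

The two reactions shown share their class: either one, taken from left to right as drawn, is a retro-Diels-Alder loss of dinitrogen from the bridged adduct of an azine and an alkene or allene.

The dimethoxymethyl member and the hydrogen member share one bridged core. Bridgehead C3 carries a methyl group, bridgehead C4 carries a hydrogen, and three bridges join them: N7 and N1 with a double bond between them, N6 and N5 with a double bond between them, and a pair of ring carbons, of which the one on C4 is a methylene. That bicyclic molecule stands alone on the left-hand side of each reaction. The right-hand side holds two molecules: dinitrogen, made of N5 and N6, and a ring containing C3, N7, N1 and C4. This ring has six members. Two bonds are gone: C3-N6 breaks and N5-C4 breaks. N6-N5 rises to a triple bond, C3-N7 rises to a double bond, C4-N1 rises to a double bond, and N1-N7 drops to a single bond. The one changed group stands on the ring carbon bonded to C3: the dimethoxymethyl member has a dimethoxymethyl group there, and the hydrogen member has a hydrogen. On both sides of each reaction that carbon is next to C3, and the methylene lies between it and C4.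

Both reaction energies are defined alike: the difference between the separate, relaxed molecules of the two sides, with the left-hand side subtracted; what is compared throughout is the electronic reaction energy in the gas phase; reaction energies are ranked with their signs, the more negative being the lower, and not ranked at 1.0 kcal/mol or less apart; structures are not part of the comparison: reactants and products are those optimised at B3LYP-D3(BJ)/def2-SVP for both levels.

The dimethoxymethyl member has a reaction energy of -33.1 kcal/mol at B3LYP-D3(BJ)/def2-SVP, the hydrogen member one of -32.3 kcal/mol; neither is named as the lower, since 0.8 kcal/mol is too close to call.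

The reaction energies at ωB97M-V/def2-TZVP are -36.7 kcal/mol (the dimethoxymethyl member) and -35.4 kcal/mol (the hydrogen member): a difference of 1.3 kcal/mol, and the dimethoxymethyl member lies lower.

The difference, the hydrogen member's reaction energy less the dimethoxymethyl member's, is itself a reaction energy: that of a formal exchange, the hydrogen member's reaction run forwards and the dimethoxymethyl member's run backwards.

As the level changes, the dimethoxymethyl member's reaction energy shifts by -3.6 kcal/mol, the hydrogen member's by -3.1 kcal/mol; the difference was +0.8 kcal/mol and becomes +1.3 kcal/mol: a change of 0.5 kcal/mol.

For 416 counted pairs from 385 reactions of the class, the median shift of a reaction energy is 3.1 kcal/mol in size, the median change of a difference 0.2 kcal/mol; eight in ten differences change by 0.5 kcal/mol or less; for the 191 pairs that can be ranked at B3LYP-D3(BJ)/def2-SVP, the ranking at ωB97M-V/def2-TZVP is the same in 168, reversed in none and too close to call in 23; this pair was itself counted for the class.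

Looking ahead to the next pair of this class, the difference at B3LYP-D3(BJ)/def2-SVP serves as the estimate at ωB97M-V/def2-TZVP, to within 0.5 kcal/mol eight times out of ten; of the 191 ranked pairs the ranking survives in 168; for a single reaction energy the median shift is 3.1 kcal/mol: at least twice a difference's 0.2 kcal/mol; the counts compare one setting with the other and give no verdict on either level.

This pair: a change of 0.5 kcal/mol in the difference, within the 0.5 kcal/mol that covers eight pairs in ten; at B3LYP-D3(BJ)/def2-SVP no lower member can be named, while at ωB97M-V/def2-TZVP the dimethoxymethyl member lies lower.

How often such an estimate holds was counted on some computed cases of the class; for further cases it may hold less often.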